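At the reactant end of the path the two molecules stand as drawn, `FC[C:1](CF)=[O+:8][O-:5]` and `CC(C)[OH:9]`. In the carbonyl oxide, C1 carries two fluoromethyl groups and is double-bonded to O8; O8 is joined to the terminal oxygen O5, and the drawing puts a formal positive charge on O8 and a formal negative charge on O5. In the alcohol, O9 carries an isopropyl group and the hydrogen H9. The whole step is drawn as `FC[C:1](CF)=[O+:8][O-:5].CC(C)[OH:9]>>CC(C)[O:9][C:1](CF)(CF)[O:8][OH:5]`. As drawn, from left to right, this step is an addition of the O-H bond of a single water or alcohol molecule across a carbonyl oxide, computed in the gas phase.

In the drawn product C1 has four neighbours, O9, O8 and the two fluoromethyl carbons; O8 remains joined to O5, O5 carries the former H9, and both formal charges are gone. Two bonds form, C1-O9 and O5-H9, and one breaks, O9-H9. C1-O8 drops to a single bond. So the alcohol oxygen O9 ends on C1, while its hydrogen H9 ends on O5, at the other end of the chain C1, O8, O5. C1 and O5 are the atoms of the carbonyl oxide that gain a new bond, and both new partners, O9 and H9, come from the alcohol.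

Two conventions apply to all that comes next. Here the level is B3LYP-D3(BJ)/def2-SVP in the gas phase, energies are told in electronic energy and a barrier is measured from the complex of the two partners, save where something else is named. Bond orders are Wiberg bond orders in the IAO basis and charges are IAO charges.

The atoms to watch are C1 and O9, and H9 with its two oxygens O9 and O5. In the calculation, the point at 25% of the stretch of the path in which the bonds change has an electronic energy at B3LYP-D3(BJ)/def2-SVP in the gas phase of 4.4 kcal/mol above the complex of the two partners, with 2.10 Å for C1-O9 (bond order 0.25), 1.61 Å for O5-H9 (0.19), 1.02 Å for O9-H9 (0.69). Where does the transition state lie on this stretch? The transition state is reached at 37% of the stretch of the path in which the bonds change. And how high does it stand? The calculation finds a 5.0 kcal/mol barrier in electronic energy above the complex of the two partners at B3LYP-D3(BJ)/def2-SVP in the gas phase, with a 5.8 kcal/mol barrier in electronic energy above the complex of the two partners at ωB97M-V/def2-TZVP//B3LYP-D3(BJ)/def2-SVP in the gas phase beside it. How far have the three bonds changed by then? The three forming and breaking bonds have made 27% of their change in bond order at the transition state, on average: by that measure (under 40% early, over 60% late) it is early; where it lies on the way, in per cent of the stretch, is another measure. How do the two bonds at H9 stand at that point? O5-H9 and O9-H9 are about equally far along at the transition state. Do O5-H9 and O9-H9 change one after the other or as a pair? Along the path O5-H9 and O9-H9 change together. By what point of the stretch has each of the three bonds come halfway? C1-O9 has made half of its change by 46% of the stretch of the path in which the bonds change, O5-H9 has made half of its change by 47% of that stretch, and O9-H9 has made half of its change by 47% of that stretch. Along the path the bonds change in one stage.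

Once more the atoms to read are C1, O9, H9 and O5. For them, the point at 76% of the stretch of the path in which the bonds change has an electronic energy at B3LYP-D3(BJ)/def2-SVP in the gas phase of 19.2 kcal/mol below the complex of the two partners, with 1.58 Å for C1-O9 (bond order 0.84), 0.99 Å for O5-H9 (0.75), 1.66 Å for O9-H9 (0.12). At 76% of that stretch the path is not yet at its end: the energy there lies 13.1 kcal/mol above the minimum at the product end of the path. The calculation gives a reaction energy of -32.3 kcal/mol in electronic energy between the minima at the two ends of the path at B3LYP-D3(BJ)/def2-SVP in the gas phase.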